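What happens to the bonds of this sulfur ring when it gives up sulfur dioxide?

Look at the groups around the reacting atoms in the drawing: `O=[S:8]1(=O)[CH2:6][CH:3]=[CH:4][C@H:5]1c1ccc(Cl)cc1>>O=[S:8]=O.Clc1ccc(/[CH:5]=[CH:4]/[CH:3]=[CH2:6])cc1`. As drawn, from left to right, this step is a cheletropic loss of sulfur dioxide from a 3-sulfolene to a diene. The reactant `O=[S:8]1(=O)[CH2:6][CH:3]=[CH:4][C@H:5]1c1ccc(Cl)cc1` is a five-membered ring of one sulfur and four carbons. S8 carries two oxygens, each drawn doubly bonded, and is joined to the ring carbons C5 and C6. C6 is a methylene carbon, bearing two hydrogens. C5 bears one hydrogen and a para-chlorophenyl group, and it is a stereocentre as drawn. C3 and C4, each with one hydrogen, are joined by the ring's double bond, with C3 bonded to C6 and C4 bonded to C5. Two bonds break: C6-S8 and C5-S8. S8 leaves with its two oxygens as sulfur dioxide, `O=S=O`. C6-C3 rises to a double bond, C4-C5 rises to a double bond, and C3-C4 drops to a single bond. In the diene `[CH2:6]=[CH:3]/[CH:4]=[CH:5]/c1ccc(Cl)cc1`, C6 is a methylene end and the C4-C5 double bond is drawn trans.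

The level is B3LYP-D3(BJ)/def2-SVP throughout, and the kind of energy is electronic; a barrier is counted from the reactant at its lowest located minimum; nothing was optimised in a solvent model: the gas-phase geometries are kept, and the energy in such a model is computed on them as they are. The barrier of this step is 15.6 kcal/mol in the gas phase, 16.2 kcal/mol in a conductor-like polarizable continuum model of toluene, a shift of +0.6 kcal/mol with the change of medium. Among the steps counted for the class, 494 in all, the same change of medium shifts the barrier by +0.7 kcal/mol in the median, and by +0.1 kcal/mol to +1.2 kcal/mol in eight of ten; this step belongs to those counted and lies within that span. For a further step that belongs to this class, add 0.7 kcal/mol to its barrier in the gas phase to estimate the one in the conductor-like model of toluene, plus or minus 0.6 kcal/mol, the span's greatest distance from the median; the margin takes up the spread of the shift: how near a continuum model comes to a real solvent is another matter; at 0.6 kcal/mol the margin is over half of the median's 0.7 kcal/mol: the rule says which way the barrier shifts rather than how far. On the present step 15.6 kcal/mol plus 0.7 kcal/mol comes out at 16.3 kcal/mol, while the conductor-like model of toluene gives 16.2 kcal/mol, a distance of 0.1 kcal/mol, inside the margin; the barrier in the gas phase, left as it is, lies 0.6 kcal/mol from the value computed in the conductor-like model of toluene. With the geometries unchanged, a better level, ωB97M-V/def2-TZVP, gives this step a gas-phase barrier of 29.4 kcal/mol.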